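In `C[C:2](C)(/[CH:6]=[CH:5]/c1cccnc1)[S:7][C:1]#[N:3]>>C[C:2](C)=[CH:6][C@@H:5](c1cccnc1)[N:3]=[C:1]=[S:7]`, N3-C5 has to form and S7-C2 has to break. As drawn, from left to right, this step is a [3,3]-sigmatropic rearrangement of an allylic cyanate or thiocyanate to an isocyanate or isothiocyanate.

What else has to change between the left side and the right? C2 carries the two methyl groups, C5 carries the pyridine ring, and S7 stays bonded to C1. In the product C2-C6 rises to a double bond, C6-C5 drops to a single bond and C1-S7 rises to a double bond. N3-C1 is drawn triple on the left and double on the right. At the saddle point the reacting atoms form a ring of six atoms: C2, S7, C1, N3, C5 and C6.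

Where do the structures come from? The saddle point and the minima on both sides were optimised at B3LYP-D3(BJ)/def2-SVP. Every other level in this text is a single point on those structures.

How high is the barrier at each level, and what does the reaction energy come to? Unless the sentence names something else, read every energy as electronic energy at B3LYP-D3(BJ)/def2-SVP in the gas phase and every barrier as measured from the reactant at its lowest located minimum. For the optimised structures themselves, the calculation gives a barrier that comes to 14.1 kcal/mol in electronic energy above the reactant at its lowest located minimum at B3LYP-D3(BJ)/def2-SVP in the gas phase.

Three of the single points use one functional with three different basis sets. The opening member of this series yields a barrier that comes to 21.4 kcal/mol in electronic energy above the reactant at its lowest located minimum at ωB97X-D/def2-SVP//B3LYP-D3(BJ)/def2-SVP in the gas phase. The second basis set brings a barrier that comes to 21.8 kcal/mol in electronic energy above the reactant at its lowest located minimum at ωB97X-D/def2-TZVP//B3LYP-D3(BJ)/def2-SVP in the gas phase. The third brings a barrier that comes to 20.9 kcal/mol in electronic energy above the reactant at its lowest located minimum at ωB97X-D/6-311+G(d,p)//B3LYP-D3(BJ)/def2-SVP in the gas phase.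

Two further single points use two other functionals with one basis set. One of them yields a barrier that comes to 23.1 kcal/mol in electronic energy above the reactant at its lowest located minimum at ωB97M-V/def2-TZVP//B3LYP-D3(BJ)/def2-SVP in the gas phase. The other yields a barrier that comes to 22.5 kcal/mol in electronic energy above the reactant at its lowest located minimum at M06-2X/def2-TZVP//B3LYP-D3(BJ)/def2-SVP in the gas phase.

Now the reaction energies, in the same order of levels. The optimised structures start the series with a reaction energy that comes to -7.8 kcal/mol in electronic energy between the reactant and the product, each at its lowest located minimum at B3LYP-D3(BJ)/def2-SVP in the gas phase. Next comes a reaction energy that comes to -9.2 kcal/mol in electronic energy between the reactant and the product, each at its lowest located minimum at ωB97X-D/def2-SVP//B3LYP-D3(BJ)/def2-SVP in the gas phase. The second basis set brings a reaction energy that comes to -4.8 kcal/mol in electronic energy between the reactant and the product, each at its lowest located minimum at ωB97X-D/def2-TZVP//B3LYP-D3(BJ)/def2-SVP in the gas phase. The third brings a reaction energy that comes to -5.6 kcal/mol in electronic energy between the reactant and the product, each at its lowest located minimum at ωB97X-D/6-311+G(d,p)//B3LYP-D3(BJ)/def2-SVP in the gas phase. Of the two other functionals, one yields a reaction energy that comes to -1.6 kcal/mol in electronic energy between the reactant and the product, each at its lowest located minimum at ωB97M-V/def2-TZVP//B3LYP-D3(BJ)/def2-SVP in the gas phase. The other yields a reaction energy that comes to -2.3 kcal/mol in electronic energy between the reactant and the product, each at its lowest located minimum at M06-2X/def2-TZVP//B3LYP-D3(BJ)/def2-SVP in the gas phase.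

How far does each barrier lie from the one at the level of the geometry? For the series with three basis sets, with B3LYP-D3(BJ)/def2-SVP as the reference, ωB97X-D/def2-SVP//B3LYP-D3(BJ)/def2-SVP gives a barrier, counted from the reactant at its lowest located minimum, that is 7.3 kcal/mol higher, in electronic energy in the gas phase. On the second basis set, with B3LYP-D3(BJ)/def2-SVP as the reference, ωB97X-D/def2-TZVP//B3LYP-D3(BJ)/def2-SVP gives a barrier, counted from the reactant at its lowest located minimum, that is 7.7 kcal/mol higher, in electronic energy in the gas phase. On the third, with B3LYP-D3(BJ)/def2-SVP as the reference, ωB97X-D/6-311+G(d,p)//B3LYP-D3(BJ)/def2-SVP gives a barrier, counted from the reactant at its lowest located minimum, that is 6.8 kcal/mol higher, in electronic energy in the gas phase. Turning to the two other functionals, with B3LYP-D3(BJ)/def2-SVP as the reference, ωB97M-V/def2-TZVP//B3LYP-D3(BJ)/def2-SVP gives a barrier, counted from the reactant at its lowest located minimum, that is 9.0 kcal/mol higher, in electronic energy in the gas phase. Finally, with B3LYP-D3(BJ)/def2-SVP as the reference, M06-2X/def2-TZVP//B3LYP-D3(BJ)/def2-SVP gives a barrier, counted from the reactant at its lowest located minimum, that is 8.4 kcal/mol higher, in electronic energy in the gas phase.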